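Let us put the step on the board: `C[C:5](C)([NH:6][CH2:4][CH3:7])[CH3:2]>>C[C:5](C)=[CH2:2].[NH:6]=[CH2:4].[CH4:7]`. On the left, C5 carries two plain methyl groups, a third methyl carbon, C2, and the nitrogen N6. N6 in turn carries the ethyl group, with the methylene carbon C4 bonded to nitrogen and C7 as its methyl end. H2 is bonded to C2, on the far side of C5 from the ethyl group. On the right we read three separate molecules.

Now we go through the bonds. C7-H2 forms. C2-H2, C5-N6 and C4-C7 break. C5-C2 rises to a double bond, and C4-N6 rises to a double bond. That is one bond formed and three broken in the same step, and at the saddle point the reacting atoms form a ring of six atoms.

The saddle point and the minima on both sides are optimised at B3LYP-D3(BJ)/def2-SVP. Every other level we use here is a single point on those geometries. So our questions are plain ones. How high is the barrier of this step at each level? What does the reaction energy come to at each level? And by how many kilocalories does each single point stand apart from the level of the geometries?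

Energies are given in electronic energy at B3LYP-D3(BJ)/def2-SVP in the gas phase, unless something else is named, and a barrier is counted from the minimum at the reactant end of the path. We begin with the level of the geometries, where the step has a 90.1 kcal/mol barrier in electronic energy above the minimum at the reactant end of the path at B3LYP-D3(BJ)/def2-SVP in the gas phase. The first single point gives a 90.6 kcal/mol barrier in electronic energy above the minimum at the reactant end of the path at B3LYP/def2-SVP//B3LYP-D3(BJ)/def2-SVP in the gas phase. The second, which has another functional and another basis set, gives a 97.5 kcal/mol barrier in electronic energy above the minimum at the reactant end of the path at M06-2X/def2-TZVP//B3LYP-D3(BJ)/def2-SVP in the gas phase.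

Now the reaction energies, taken in the same sequence. The level of the geometries gives a 32.2 kcal/mol reaction energy in electronic energy between the minima at the two ends of the path at B3LYP-D3(BJ)/def2-SVP in the gas phase. The first single point gives a 28.1 kcal/mol reaction energy in electronic energy between the minima at the two ends of the path at B3LYP/def2-SVP//B3LYP-D3(BJ)/def2-SVP in the gas phase. The second gives a 32.9 kcal/mol reaction energy in electronic energy between the minima at the two ends of the path at M06-2X/def2-TZVP//B3LYP-D3(BJ)/def2-SVP in the gas phase.

We return to the barrier and set each single point beside the level of the geometries. Going from B3LYP-D3(BJ)/def2-SVP to B3LYP/def2-SVP//B3LYP-D3(BJ)/def2-SVP, in electronic energy in the gas phase, moves the barrier, counted from the minimum at the reactant end of the path, by 0.5 kcal/mol, which counts as about the same. For the second single point, going from B3LYP-D3(BJ)/def2-SVP to M06-2X/def2-TZVP//B3LYP-D3(BJ)/def2-SVP, in electronic energy in the gas phase, raises the barrier, counted from the minimum at the reactant end of the path, by 7.3 kcal/mol.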